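The bonds to be made and broken in `O=[C:6]1[CH:8]=[CH:4][C@@:2]1(F)c1cccnc1>>O=[C:6]=[CH:8]/[CH:4]=[C:2](/F)c1cccnc1` lie among four carbons: C2, C4, C6 and C8. One bond is lost outright: C6-C2 breaks. No new bond joins two atoms that stand apart in the reactant. The other three changes are changes of order. C6-C8 rises to a double bond, C4-C2 rises to a double bond, and C8-C4 drops to a single bond.

The reactant is a cyclobutenone: a ketone in a four-membered ring that holds one carbon-carbon double bond. Read around that ring, the atoms stand in the sequence C6, C8, C4, C2 and back to C6. C6 carries the carbonyl oxygen, C8 and C4 each carry one hydrogen and share the ring double bond, and C2 is the saturated ring carbon, with a fluorine and a nitrogen heterocycle as its two substituents. C2 is a stereocentre in the reactant. In the product it is an alkene carbon that bears the same fluorine and the same nitrogen heterocycle.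

When C6-C2 breaks, the ring opens, so the four carbons end as an open chain with C6 at one end and C2 at the other. C6 and C8 become the two carbons of a ketene unit, and C4 and C2 the two carbons of an alkene unit, with C8-C4 as the single bond between them. The product is a vinylketene, drawn with the fluorine trans to C8 across C4-C2. It is an isomer of the reactant: every atom of the one reappears in the other, and both are drawn with no formal charge on any atom.

No structure was relaxed in a solvent: each number there rests on single points at the gas-phase geometries and is set against the gas phase; energies are electronic, at B3LYP-D3(BJ)/def2-SVP, the barrier counted from the minimum at the reactant end of the path; 0.5 kcal/mol or less counts as about the same. The calculation finds a barrier of 21.9 kcal/mol in the gas phase for this ring opening. For acetonitrile, the conductor-like model raises the barrier by 1.2 kcal/mol; SMD raises it by 1.6 kcal/mol. For toluene, the conductor-like model raises the barrier by 0.7 kcal/mol; SMD raises it by 1.1 kcal/mol. Acetonitrile and toluene leave the barrier about where the other does, 0.5 kcal/mol apart, both in the conductor-like model. By charge is meant the IAO charge. The labelled atoms are the carbonyl carbon C6, the two hydrogen-bearing ring carbons C8 and C4, and the ring carbon C2 that bears the fluorine and the nitrogen heterocycle; at them C6-C2 breaks, C6-C8 and C4-C2 rise to double bonds, and C8-C4 drops to a single bond. At the transition state the labelled atoms bear about as much charge, signs aside, as at the reactant end of the path. Take 100 steps computed alike whose labelled atoms bear about as much charge, signs aside, at the transition state: acetonitrile in the conductor-like model lowers the barrier in 51 of them, leaves it about the same in 33 and raises it in 16; this step is among the 16 with the higher barrier; in SMD acetonitrile raises this step's barrier.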